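In the reactant `N#Cc1cccc(/[CH:1]=[CH:2]/[CH:3]=[CH:7]\[CH:6]=[CH2:8])c1` a chain of six carbons runs from C1 to C8. C1 bears a phenyl ring whose cyano group stands meta to the chain, and C8 is an unsubstituted methylene end. In the product `N#Cc1cccc([C@H:1]2[CH2:8][CH:6]=[CH:7][CH:3]=[CH:2]2)c1` these six carbons make up a six-membered ring. C8-C1 forms. C6-C7 rises to a double bond, as does C3-C2. C8-C6 drops to a single bond, and so do C7-C3 and C2-C1.

The forecaster pictured a closure of six pi electrons through a cyclic transition state. It reasoned that the extended reactant would have to spend some energy on folding before the barrier proper. The aryl group on C1 was expected to stabilise the reactant by conjugation, and that conjugation should be lost once C1 is saturated. The forecaster judged that the meta cyano group would matter little for either number. The forecaster concluded that both effects should push the barrier above what such closures usually demand. The exchange of a double bond for a single bond was expected to release energy, and the forecaster thought that the lost conjugation would keep the release moderate.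

A convention is needed at this point: energies are given in electronic energy at ωB97M-V/def2-TZVP//B3LYP-D3(BJ)/def2-SVP in the gas phase, unless something else is named, and a barrier is counted from the reactant at its lowest located minimum. For the closure the calculation finds a 29.1 kcal/mol barrier in electronic energy above the reactant at its lowest located minimum at ωB97M-V/def2-TZVP//B3LYP-D3(BJ)/def2-SVP in the gas phase. On the height of the saddle point, the blind forecast of 33.0 kcal/mol for the barrier in electronic energy above the reactant at its lowest located minimum at ωB97M-V/def2-TZVP//B3LYP-D3(BJ)/def2-SVP in the gas phase came out 3.9 kcal/mol too high. The blind forecast of -12.0 kcal/mol for the reaction energy in electronic energy between the separate, relaxed molecules of the two sides at ωB97M-V/def2-TZVP//B3LYP-D3(BJ)/def2-SVP in the gas phase came out 4.3 kcal/mol too high.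

Now the kind of energy. As a start, going from electronic energy to electronic energy with zero-point energy at B3LYP-D3(BJ)/def2-SVP in the gas phase moves the barrier, counted from the reactant at its lowest located minimum, by 0.3 kcal/mol, which counts as about the same. The enthalpy stage comes out as a 28.1 kcal/mol barrier in enthalpy above the reactant at its lowest located minimum at ωB97M-V/def2-TZVP//B3LYP-D3(BJ)/def2-SVP in the gas phase. The free energy of activation is the difference in free energy between the saddle point and the chosen starting point, thermal and entropic terms included. With these terms, going from electronic energy to free energy (harmonic, 1 atm) at B3LYP-D3(BJ)/def2-SVP in the gas phase moves the barrier, counted from the reactant at its lowest located minimum, by 0.8 kcal/mol, which counts as about the same. The other treatment of the low modes yields a 29.9 kcal/mol barrier in free energy (low modes after Grimme, 1 atm) above the reactant at its lowest located minimum at ωB97M-V/def2-TZVP//B3LYP-D3(BJ)/def2-SVP in the gas phase, and at the other standard state there is a 29.9 kcal/mol barrier in free energy (low modes after Grimme, 1 M) above the reactant at its lowest located minimum at ωB97M-V/def2-TZVP//B3LYP-D3(BJ)/def2-SVP in the gas phase.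

One question remains: where does the count begin? The same saddle point also has a 21.3 kcal/mol barrier in electronic energy above the minimum at the reactant end of the path at ωB97M-V/def2-TZVP//B3LYP-D3(BJ)/def2-SVP in the gas phase.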